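Exam question: trace the reaction `C/[N+:3]([CH2-:5])=[CH:7]\c1ccc(F)cc1.C[C:2]#[CH:8]>>C[N:3]1[CH2:5][CH:8]=[C:2](C)[C@H:7]1c1ccc(F)cc1` along its computed path from the reactant end to the product end, locate the transition state and give the barrier.

The answer begins with the drawn structures. In the ylide `[CH2-:5]/[N+:3](C)=[CH:7]/c1ccc(F)cc1`, N3 carries a methyl group and stands between two carbons: C5 is a methylene end with the formal negative charge, and C7 carries one hydrogen and the fluorophenyl group. N3 holds the formal positive charge and is drawn double-bonded to C7. In the alkyne `[CH:8]#[C:2]C`, C2 carries the methyl group and C8 carries the terminal hydrogen. The drawn product `C[C:2]1=[CH:8][CH2:5][N:3](C)[C@@H:7]1c1ccc(F)cc1` is a ring of five atoms, N3, C5, C8, C2 and C7, with the methyl group on C2 and the fluorophenyl group on C7. Two bonds form, C7-C2 and C5-C8. C7-N3 is drawn double on the left of the arrow and single in the ring, and C2-C8 is drawn triple on the left and double in the ring.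

As drawn, from left to right, this step is a 1,3-dipolar cycloaddition of an azomethine ylide to an alkyne.

The open points are where the transition state lies on the path, what the two new bonds measure there and how high it stands. Two conventions come with the path. Unless something else is named, an energy here is an electronic energy at B3LYP-D3(BJ)/def2-SVP in the gas phase and a barrier is counted from the complex of the two partners. The bond orders are of Wiberg's kind, in the IAO basis.

Where do the atoms of C7-C2 and C5-C8 stand near the beginning of the stretch in which these bonds change? 1% of the way along the stretch of the path in which the bonds change, the electronic energy at B3LYP-D3(BJ)/def2-SVP in the gas phase lies 2.2 kcal/mol above the complex of the two partners; C7-C2 measures 2.84 Å (bond order 0.05), C5-C8 measures 2.73 Å (0.07).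

Where on the path does the transition state lie? The transition state lies at 26% of the stretch of the path in which the bonds change.

What do C7-C2 and C5-C8 measure at that point? 26% of the way along the stretch of the path in which the bonds change, the electronic energy at B3LYP-D3(BJ)/def2-SVP in the gas phase lies 4.9 kcal/mol above the complex of the two partners; C7-C2 measures 2.56 Å (bond order 0.18), C5-C8 measures 2.39 Å (0.25).

How high is the barrier to it? The calculation finds a barrier of 4.9 kcal/mol above the complex of the two partners, in electronic energy at B3LYP-D3(BJ)/def2-SVP in the gas phase. Beside it stands a barrier of 5.7 kcal/mol above the complex of the two partners, in electronic energy at ωB97M-V/def2-TZVP//B3LYP-D3(BJ)/def2-SVP in the gas phase.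

Is this transition state early or late? Early or late is judged here by the bond orders: on average the two forming bonds have come 20% of their way at the transition state (early under 40%, late over 60%), which makes it early; the place on the way, in per cent of the stretch, is a second measure. Along the path the bonds change in one stage.

The two bonds to look at again are C7-C2 and C5-C8. 97% of the way along the stretch of the path in which the bonds change, the electronic energy at B3LYP-D3(BJ)/def2-SVP in the gas phase lies 59.9 kcal/mol below the complex of the two partners; C7-C2 measures 1.66 Å (bond order 0.91), C5-C8 measures 1.55 Å (0.99). At 97% of that stretch the path is not yet at its end: the energy there lies 15.8 kcal/mol above the minimum at the product end of the path. The calculation gives a reaction energy of -75.7 kcal/mol between the minima at the two ends of the path, in electronic energy at B3LYP-D3(BJ)/def2-SVP in the gas phase.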